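On seeing `n1(c(-c2cc(-c3ccc(cc3)C(F)(F)F)on2)[c:7]([Cl:4])c2ccccc21)C.c1cc(F)cc[c:9]1[O-:5]>>c12[c:7]([O:5][c:9]3ccc(F)cc3)c(-c3cc(on3)-c3ccc(cc3)C(F)(F)F)n(C)c2cccc1.[Cl-:4]`, the forecaster thought that C7 would be a poor site for an anion to attack. The change drawn is an attack by an anionic nucleophile at a halogen-bearing aromatic carbon. In the substrate C7 carries Cl4, and in the 4-fluorophenoxide O5 carries the negative charge. C7-O5 forms and C7-Cl4 breaks. In the product O5 bridges C7 and C9.

The forecaster reasoned that the ring nitrogen would donate into C7 and make that carbon electron-rich. It reasoned that the substrate would have no strong activating group of the nitro kind. The forecaster expected the only real help to come from the isoxazole on the neighbouring carbon. Attack at C7 should push negative charge onto that carbon and on into the carbon-nitrogen double bond of the isoxazole. That should give only moderate help. The forecaster expected the partners to be well bound to each other, and it reasoned that this binding would count against the barrier. It judged the barrier to be raised by the electron-rich ring and lowered by the isoxazole. For the transition state, the forecaster reasoned that C7 would have to pyramidalise before chloride could go. It expected C7-O5 to be fairly advanced and clearly longer than the final ether bond. It pictured C7-Cl4 stretched beyond its reactant length, with chloride departing as charge built up.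

Now the calculation. Behind the geometries and energies stands OrbMol v2, which is a neural network potential. Counting starts at the complex of both partners, with gas-phase electronic energy.

How high is the step? The calculation puts it at a 29.9 kcal/mol barrier. The blind guess of 25.0 kcal/mol for the barrier came out 4.9 kcal/mol too low. Across the step as a whole comes a -17.1 kcal/mol reaction energy between the path's two minima, the products staying together as one complex. The start is one located arrangement of the partners, in one conformer, which need not be the lowest.

GFN2-xTB gave both the charges and the Wiberg bond orders. How far have the bonds changed at the saddle point? The computed structure shows C7-O5 with a bond order of 0.49 at the transition state and C7-Cl4 with a bond order of 0.89. At O5 there is also C9-O5 with a bond order of 1.18. Between the partners, the substrate has taken up electron density at the transition state, and the 4-fluorophenoxide has given up electron density at the saddle point.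

Now the lengths, C7-Cl4 to begin with. The reactant has a C7-Cl4 length of 1.72 Å in the path's first minimum. The saddle point shows C7-Cl4 of length 1.80 Å in the transition structure. The guess of 2.10 Å for C7-Cl4 ended up 0.30 Å too long.

Then C7-O5. The product has C7-O5 of length 1.36 Å at the path's product end. The computed saddle point shows C7-O5 of length 1.77 Å at the saddle point. The guess of 1.80 Å for C7-O5 turned out 0.03 Å too long. The potential stands in for ωB97M-V with def2-TZVPD. A fit to DFT on related steps lowered the energy of the saddle point by three tenths of a kcal/mol.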